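`O=[C:1]1[CH2:2][C@@:3](c2c(F)c(F)c(F)c(F)c2F)(C(F)(F)F)[O:9]1`

The bonds that have to be broken are C2-C1 and C3-O9, and you can find both of them in the labelled reaction: `O=[C:1]1[CH2:2][C@@:3](c2c(F)c(F)c(F)c(F)c2F)(C(F)(F)F)[O:9]1>>O=[C:1]=[O:9].Fc1c(F)c(F)c([C:3](C(F)(F)F)=[CH2:2])c(F)c1F`. The step drawn here, read from left to right, is a loss of carbon dioxide from a beta-lactone ([2+2] cycloreversion to an alkene).

What are you looking at on the left? It is one molecule, `O=[C:1]1[CH2:2][C@@:3](c2c(F)c(F)c(F)c(F)c2F)(C(F)(F)F)[O:9]1`, built around a four-membered ring of C1, C2, C3 and O9. C1 is the carbonyl carbon of that ring: it has a double bond to an oxygen outside the ring and single bonds to O9 and C2. C2 is a methylene group with two hydrogens, and it links C1 to C3. And C3? It carries four different partners: C2, O9, a pentafluorophenyl group and a trifluoromethyl group. That makes C3 a stereocentre as drawn, and it bears no hydrogen. The benzene ring of the pentafluorophenyl group has a fluorine on each of its five free positions.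

Which bonds are lost? C2-C1 breaks and C3-O9 breaks, and these two lie opposite each other in the ring. The four-membered ring is gone on the right, where you find two molecules, `O=[C:1]=[O:9]` and `[CH2:2]=[C:3](c1c(F)c(F)c(F)c(F)c1F)C(F)(F)F`. In the carbon dioxide, O9-C1 has risen to a double bond, and C1 now bears two doubly bonded oxygens. In the alkene, C2-C3 has risen to a double bond: C2 is now a methylene end, and C3 bears the pentafluorophenyl and trifluoromethyl groups and is no longer a stereocentre.

Gas phase, electronic energies, barriers from the reactant at its lowest located minimum; the geometries come from B3LYP-D3(BJ)/def2-SVP. 41.6 kcal/mol at B3LYP-D3(BJ)/def2-SVP, 39.5 kcal/mol at B3LYP-D3(BJ)/def2-TZVP: this step's barrier moves by -2.1 kcal/mol between the two. Among the 167 steps of its class computed alike the median move is -3.1 kcal/mol; between -3.9 kcal/mol and -2.3 kcal/mol lie eight of ten: this step lies over the upper end of that span. The barrier at B3LYP-D3(BJ)/def2-SVP with the class's median added came within 0.8 kcal/mol of the barrier at B3LYP-D3(BJ)/def2-TZVP in eight of ten or more of these steps: allow for as much on a next step of the class. For this step the sum did not come within the allowance: 38.5 kcal/mol, 1.0 kcal/mol from its barrier at B3LYP-D3(BJ)/def2-TZVP; with nothing added the two barriers lie 2.1 kcal/mol apart; this step is one of the 167 steps counted. On the same geometries the more reliable ωB97M-V/def2-TZVP gives this step a barrier of 49.9 kcal/mol.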